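`C/[C:8](O)=[C:6](\N)[CH:3]=O`

Two bonds carry this step: C8-H3 forms and C3-H3 breaks. In the reactant `C/[C:8](O)=[C:6](\N)[CH:3]=O` the hydrogen H3 belongs to the aldehyde group at C3, which is joined through C6 to C8. C6 bears the amino group, and C8 bears a hydroxyl group and a methyl group. In the product `C[C@@H:8](O)[C:6](N)=[C:3]=O` the same hydrogen stands on C8, which now has four single bonds and is a stereocentre. The carbon skeleton adjusts in the same step: C8-C6 drops to a single bond, and C6-C3 rises to a double bond. C3 thus ends with two double bonds, one to C6 and one to its oxygen. At the saddle point the reacting atoms H3, C3, C6 and C8 form a ring of four atoms, across which the hydrogen passes from one end of the three-carbon chain to the other.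

The saddle point and the minima on both sides of it were optimised at B3LYP-D3(BJ)/def2-SVP in the gas phase; every other level enters as a single point on these structures. How high is the barrier of this hydrogen shift? By how much does the number differ between the levels applied to it? What is the share of the dispersion term? As a convention for what comes next, energies are given in electronic energy at B3LYP-D3(BJ)/def2-SVP in the gas phase, unless something else is named, and a barrier is counted from the minimum at the reactant end of the path.

The shifts are taken from the level of the geometries outward. For the dispersion term, at B3LYP-D3(BJ)/def2-SVP, in electronic energy, the D3(BJ) dispersion term moves the barrier, counted from the minimum at the reactant end of the path, by 0.1 kcal/mol, which counts as about the same. The next level changes both the density functional and the basis set: in electronic energy in the gas phase, the change from B3LYP-D3(BJ)/def2-SVP to M06-2X/def2-TZVP//B3LYP-D3(BJ)/def2-SVP raises the barrier, counted from the minimum at the reactant end of the path, by 4.0 kcal/mol. For the last level of the series, in electronic energy in the gas phase, the change from B3LYP-D3(BJ)/def2-SVP to ωB97M-V/def2-TZVP//B3LYP-D3(BJ)/def2-SVP raises the barrier, counted from the minimum at the reactant end of the path, by 2.1 kcal/mol.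

The barriers themselves come in the same order of levels. The calculation gives a barrier of 66.1 kcal/mol in electronic energy above the minimum at the reactant end of the path at B3LYP-D3(BJ)/def2-SVP in the gas phase. With the dispersion term left out, the hydrogen shift has a barrier of 66.0 kcal/mol in electronic energy above the minimum at the reactant end of the path at B3LYP/def2-SVP//B3LYP-D3(BJ)/def2-SVP in the gas phase. The single points then yield a barrier of 70.1 kcal/mol in electronic energy above the minimum at the reactant end of the path at M06-2X/def2-TZVP//B3LYP-D3(BJ)/def2-SVP in the gas phase. The series closes with a barrier of 68.2 kcal/mol in electronic energy above the minimum at the reactant end of the path at ωB97M-V/def2-TZVP//B3LYP-D3(BJ)/def2-SVP in the gas phase.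

What separates the two minima at the ends of the path? The optimised structures are linked by an 18.8 kcal/mol reaction energy in electronic energy between the minima at the two ends of the path at B3LYP-D3(BJ)/def2-SVP in the gas phase. Leaving out the dispersion term results in an 18.5 kcal/mol reaction energy in electronic energy between the minima at the two ends of the path at B3LYP/def2-SVP//B3LYP-D3(BJ)/def2-SVP in the gas phase. The third level in the series has a 15.1 kcal/mol reaction energy in electronic energy between the minima at the two ends of the path at M06-2X/def2-TZVP//B3LYP-D3(BJ)/def2-SVP in the gas phase. The fourth level has a 14.8 kcal/mol reaction energy in electronic energy between the minima at the two ends of the path at ωB97M-V/def2-TZVP//B3LYP-D3(BJ)/def2-SVP in the gas phase.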